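Read off the drawing `C/[CH:3]=[CH:4]/[CH:9]=[CH2:5].c1cc(C[CH:7]=[O:8])ccn1>>C[C@@H:3]1[CH:4]=[CH:9][CH2:5][O:8][C@H:7]1Cc1ccncc1`, C3 carries a methyl group, C5 is a methylene end with no substituent, and C7 is an aldehyde carbon joined through a methylene link to a pyridine ring. The bonds C3-C7 and C5-O8 form, and a six-membered ring that holds O8 closes. C4-C9 rises to a double bond, while C3-C4, C9-C5 and C7-O8 each drop to a single bond.

The step drawn here, read from left to right, is a hetero-Diels-Alder reaction of a diene with a heterodienophile.

The forecaster judged the pyridylmethyl substituent to be weakly withdrawing and the carbonyl group to be poorly activated. It reasoned that an unactivated aldehyde would react sluggishly with a simple diene. The barrier was expected to stand above that of an all-carbon reaction with an activated alkene. The forecaster argued that the step would trade two pi bonds for two sigma bonds. It thought that the strong carbon-oxygen double bond would make the step less exothermic than a carbon-only one. It also expected some cost from the lost conjugation of the diene. The forecaster concluded that the reaction would still run downhill.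

For the energies, what follows is electronic energy at ωB97M-V/def2-TZVP on geometries from B3LYP-D3(BJ)/def2-SVP in the gas phase, with each barrier counted from the separated molecules, wherever nothing else is named. The path computed for this step runs through the exo saddle point, though the endo one is lower in energy. The saddle point carries a 25.6 kcal/mol barrier in electronic energy above the separated molecules at ωB97M-V/def2-TZVP//B3LYP-D3(BJ)/def2-SVP in the gas phase. The blind forecast of 28.0 kcal/mol for the barrier in electronic energy above the separated molecules at ωB97M-V/def2-TZVP//B3LYP-D3(BJ)/def2-SVP in the gas phase was 2.4 kcal/mol too high.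

The same saddle point can be quoted in other kinds of energy, and the first of these gives a 28.2 kcal/mol barrier in electronic energy with zero-point energy above the separated molecules at ωB97M-V/def2-TZVP//B3LYP-D3(BJ)/def2-SVP in the gas phase. The enthalpy of activation is the difference in enthalpy between the saddle point and the separated molecules, with zero-point and thermal energy included. For this step the calculation gives a 27.0 kcal/mol barrier in enthalpy above the separated molecules at ωB97M-V/def2-TZVP//B3LYP-D3(BJ)/def2-SVP in the gas phase. Free energy brings a 42.0 kcal/mol barrier in free energy (harmonic, 1 atm) above the separated molecules at ωB97M-V/def2-TZVP//B3LYP-D3(BJ)/def2-SVP in the gas phase. A different treatment of the low modes yields a 42.6 kcal/mol barrier in free energy (low modes after Grimme, 1 atm) above the separated molecules at ωB97M-V/def2-TZVP//B3LYP-D3(BJ)/def2-SVP in the gas phase. A change of standard state leads to a 40.1 kcal/mol barrier in free energy (harmonic, 1 M) above the separated molecules at ωB97M-V/def2-TZVP//B3LYP-D3(BJ)/def2-SVP in the gas phase. With both changes the saddle point has a 40.7 kcal/mol barrier in free energy (low modes after Grimme, 1 M) above the separated molecules at ωB97M-V/def2-TZVP//B3LYP-D3(BJ)/def2-SVP in the gas phase.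

The choice of method is the next variable. One set of structures, the saddle point and the minima on both sides as optimised at B3LYP-D3(BJ)/def2-SVP, gives a barrier in electronic energy above the separated molecules in the gas phase of 19.5 kcal/mol at B3LYP-D3(BJ)/def2-SVP, 23.6 kcal/mol at B3LYP-D3(BJ)/def2-TZVP, 24.0 kcal/mol at M06-2X/6-311+G(d,p), 21.6 kcal/mol at M06-2X/6-31G(d) and 25.6 kcal/mol at ωB97M-V/def2-TZVP. Taken level by level, set against B3LYP-D3(BJ)/def2-SVP, B3LYP-D3(BJ)/def2-TZVP//B3LYP-D3(BJ)/def2-SVP raises the barrier, counted from the separated molecules, by 4.1 kcal/mol; both barriers are in electronic energy in the gas phase. Likewise, set against B3LYP-D3(BJ)/def2-SVP, M06-2X/6-31G(d)//B3LYP-D3(BJ)/def2-SVP raises the barrier, counted from the separated molecules, by 2.1 kcal/mol; both barriers are in electronic energy in the gas phase. In the last comparison, set against B3LYP-D3(BJ)/def2-SVP, M06-2X/6-311+G(d,p)//B3LYP-D3(BJ)/def2-SVP raises the barrier, counted from the separated molecules, by 4.5 kcal/mol; both barriers are in electronic energy in the gas phase.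

Solvent enters last: going from the gas phase to a conductor-like polarizable continuum model of toluene at B3LYP-D3(BJ)/def2-SVP, in electronic energy, raises the barrier, counted from the separated molecules, by 1.4 kcal/mol, and going from the gas phase to the SMD (solvation model based on density) continuum model of toluene at B3LYP-D3(BJ)/def2-SVP, in electronic energy, raises the barrier, counted from the separated molecules, by 2.0 kcal/mol. For the other solvent, going from the gas phase to a conductor-like polarizable continuum model of acetonitrile at B3LYP-D3(BJ)/def2-SVP, in electronic energy, raises the barrier, counted from the separated molecules, by 2.7 kcal/mol, and going from the gas phase to the SMD (solvation model based on density) continuum model of acetonitrile at B3LYP-D3(BJ)/def2-SVP, in electronic energy, raises the barrier, counted from the separated molecules, by 3.0 kcal/mol.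

On where the step leads, the blind forecast of -18.0 kcal/mol for the reaction energy in electronic energy between the separate, relaxed molecules of the two sides at ωB97M-V/def2-TZVP//B3LYP-D3(BJ)/def2-SVP in the gas phase was 9.7 kcal/mol too high. The step shows a reaction energy of -27.7 kcal/mol in electronic energy between the separate, relaxed molecules of the two sides at ωB97M-V/def2-TZVP//B3LYP-D3(BJ)/def2-SVP in the gas phase. The path has a reaction energy of -25.9 kcal/mol in electronic energy between the minima at the two ends of the path at ωB97M-V/def2-TZVP//B3LYP-D3(BJ)/def2-SVP in the gas phase. The calculation also gives a reaction energy of -23.2 kcal/mol in electronic energy between the minima at the two ends of the path at B3LYP-D3(BJ)/def2-SVP in the gas phase.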